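`C/[N:1]=[N+:9](\C)[N-:8]c1c(F)c(F)c(F)c(F)c1F.FC(F)(F)[C:4]#[CH:6]`

Let us stand at the board and look at what sits on the reacting atoms. The left partner is a chain of three nitrogens. N1, at one end, carries a methyl group and is doubly bonded to N9. N9, in the middle, carries a second methyl group and the formal positive charge. N8, at the other end, carries the formal negative charge and a pentafluorophenyl ring, a six-membered ring with a fluorine on each of its five free carbons. The right partner is a short alkyne: C4 bears a trifluoromethyl group and C6 bears a hydrogen. So both partners have two different ends, and the drawing has to tell us which end meets which. We write the whole step out: `C/[N:1]=[N+:9](\C)[N-:8]c1c(F)c(F)c(F)c(F)c1F.FC(F)(F)[C:4]#[CH:6]>>C[N:1]1[N:9](C)[N:8](c2c(F)c(F)c(F)c(F)c2F)[C:4](C(F)(F)F)=[CH:6]1`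

The step drawn here, read from left to right, is a 1,3-dipolar cycloaddition of an azimine to an alkyne.

Now we read the right-hand side. N1 is joined to C6 and N8 is joined to C4, so N1-C6 forms and N8-C4 forms. N1-N9 drops to a single bond, and C6-C4 drops to a double bond. The product as drawn holds a five-membered ring and carries no formal charges. The methyl groups stay on N1 and N9, the trifluoromethyl group stays on C4, and the hydrogen stays on C6. Every atom on the left of the arrow stands on the right, so the two molecules become one.

We need our conventions for what comes from the calculation. Energies are given in electronic energy at B3LYP-D3(BJ)/def2-SVP in the gas phase, unless something else is named, and a barrier is counted from the complex of the two partners. For the bonds, bond orders are Wiberg bond orders in the IAO basis.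

Now we follow the path from the reactant end. Where does the transition state lie? The transition state lies at 37% of the stretch of the path in which the bonds change, and judged by how far the bond changes have come, the transition state is early.

We look at N1 and C6, and at N8 and C4, at that point: 37% into the stretch of the path in which the bonds change, the electronic energy at B3LYP-D3(BJ)/def2-SVP in the gas phase stands at 17.0 kcal/mol above the complex of the two partners; N1-C6 is 1.95 Å long (bond order 0.42), N8-C4 is 2.54 Å long (0.19).

How high is the climb to this transition state? The calculation gives a barrier in electronic energy above the complex of the two partners at B3LYP-D3(BJ)/def2-SVP in the gas phase that comes to 17.0 kcal/mol. Beside it stands a barrier in electronic energy above the complex of the two partners at ωB97M-V/def2-TZVP//B3LYP-D3(BJ)/def2-SVP in the gas phase that comes to 21.0 kcal/mol.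

Do N1-C6 and N8-C4 change together or one after the other? Along the path N8-C4 lags behind N1-C6.

Now to the atoms N8 and C4 once again: 76% into the stretch of the path in which the bonds change, the electronic energy at B3LYP-D3(BJ)/def2-SVP in the gas phase stands at 4.6 kcal/mol below the complex of the two partners; N1-C6 is 1.44 Å long (bond order 1.07), N8-C4 is 2.07 Å long (0.62).

At 76% of that stretch the path is not yet at its end: the energy there lies 47.5 kcal/mol above the minimum at the product end of the path. The whole step carries a -52.1 kcal/mol reaction energy in electronic energy between the minima at the two ends of the path at B3LYP-D3(BJ)/def2-SVP in the gas phase.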